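`C=C[N:5]=[N+:8]=[N-:4].O=C1OC[CH:2]=[CH:1]1`

How much does the barrier of this azide step depend on the level of theory?

Start with the ring in which the bonds change: at the saddle point the reacting atoms N5, N8, N4, C2 and C1 form a ring of five atoms, in the reaction `C=C[N:5]=[N+:8]=[N-:4].O=C1OC[CH:2]=[CH:1]1>>C=C[N:5]1[N:8]=[N:4][C@@H:2]2COC(=O)[C@H:1]12`. As drawn, from left to right, this step is a 1,3-dipolar cycloaddition of an azide to an alkene.

Read the atoms off the structures. N5 carries the vinyl group, N8 is the middle nitrogen of the azide and N4 is its end nitrogen. C1 stands next to the carbonyl carbon in the five-membered ring of `O=C1[CH:1]=[CH:2]CO1`, and C2 stands next to the ring methylene. Two bonds form: N5-C1 and N4-C2. N5-N8 drops to a single bond, and so does C1-C2.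

The saddle point and the minima on both sides were optimised at B3LYP-D3(BJ)/def2-SVP, and every other level is a single point on those geometries. So how high is the barrier at each level, and how far apart do the levels stand? For the energies, the level is B3LYP-D3(BJ)/def2-SVP in the gas phase, the energies are given in electronic energy and a barrier is counted from the separated molecules, unless something else is named.

The geometry's own level places the saddle point at a barrier of 13.3 kcal/mol in electronic energy above the separated molecules at B3LYP-D3(BJ)/def2-SVP in the gas phase. Its first single point gives a barrier of 20.2 kcal/mol in electronic energy above the separated molecules at B3LYP/def2-SVP//B3LYP-D3(BJ)/def2-SVP in the gas phase. Next in the row comes a barrier of 16.7 kcal/mol in electronic energy above the separated molecules at PBE0-D3(BJ)/def2-TZVP//B3LYP-D3(BJ)/def2-SVP in the gas phase. Then the calculation has a barrier of 19.4 kcal/mol in electronic energy above the separated molecules at ωB97X-D/6-311+G(d,p)//B3LYP-D3(BJ)/def2-SVP in the gas phase. One functional closes the row with two basis sets. With the first of them comes a barrier of 18.9 kcal/mol in electronic energy above the separated molecules at M06-2X/6-311+G(d,p)//B3LYP-D3(BJ)/def2-SVP in the gas phase. With the second comes a barrier of 22.3 kcal/mol in electronic energy above the separated molecules at M06-2X/def2-TZVP//B3LYP-D3(BJ)/def2-SVP in the gas phase.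

Now the reaction energies, in the same order of levels. The geometry's own level has a reaction energy that comes to -25.7 kcal/mol in electronic energy between the separate, relaxed molecules of the two sides at B3LYP-D3(BJ)/def2-SVP in the gas phase. The first single point has a reaction energy that comes to -18.9 kcal/mol in electronic energy between the separate, relaxed molecules of the two sides at B3LYP/def2-SVP//B3LYP-D3(BJ)/def2-SVP in the gas phase. Next come a reaction energy that comes to -27.3 kcal/mol in electronic energy between the separate, relaxed molecules of the two sides at PBE0-D3(BJ)/def2-TZVP//B3LYP-D3(BJ)/def2-SVP in the gas phase, then a reaction energy that comes to -27.7 kcal/mol in electronic energy between the separate, relaxed molecules of the two sides at ωB97X-D/6-311+G(d,p)//B3LYP-D3(BJ)/def2-SVP in the gas phase. The last pair of levels gives a reaction energy that comes to -27.5 kcal/mol in electronic energy between the separate, relaxed molecules of the two sides at M06-2X/6-311+G(d,p)//B3LYP-D3(BJ)/def2-SVP in the gas phase, then a reaction energy that comes to -24.1 kcal/mol in electronic energy between the separate, relaxed molecules of the two sides at M06-2X/def2-TZVP//B3LYP-D3(BJ)/def2-SVP in the gas phase.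

What separates each barrier from the geometry's own level? Begin with the dispersion term by itself: at B3LYP-D3(BJ)/def2-SVP, in electronic energy, the D3(BJ) dispersion term lowers the barrier, counted from the separated molecules, by 6.9 kcal/mol. Turning to the next level in the row, with B3LYP-D3(BJ)/def2-SVP as the reference, PBE0-D3(BJ)/def2-TZVP//B3LYP-D3(BJ)/def2-SVP gives a barrier, counted from the separated molecules, that is 3.4 kcal/mol higher, in electronic energy in the gas phase. For the level after that, with B3LYP-D3(BJ)/def2-SVP as the reference, ωB97X-D/6-311+G(d,p)//B3LYP-D3(BJ)/def2-SVP gives a barrier, counted from the separated molecules, that is 6.1 kcal/mol higher, in electronic energy in the gas phase. With the first of the two basis sets of the closing pair, with B3LYP-D3(BJ)/def2-SVP as the reference, M06-2X/6-311+G(d,p)//B3LYP-D3(BJ)/def2-SVP gives a barrier, counted from the separated molecules, that is 5.6 kcal/mol higher, in electronic energy in the gas phase. And with the second, with B3LYP-D3(BJ)/def2-SVP as the reference, M06-2X/def2-TZVP//B3LYP-D3(BJ)/def2-SVP gives a barrier, counted from the separated molecules, that is 9.0 kcal/mol higher, in electronic energy in the gas phase.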